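Which bonds have to be made and broken between the labelled atoms of `C=C(C)[C:9]1([OH:3])[O:8][CH:6]1N>>C=C(C)[C:9](=[O:8])[CH:6](N)[OH:3]`?

What is called its class here: steps of two public data sets, computed anew, whose bonds form, break and change in order between the same elements and in the same pattern as this one's.

What is the reactant? It is a neutral epoxide, a three-membered ring of two carbons and one oxygen: C9, O8 and C6. No formal charge is drawn on any atom, on either side of the arrow. C9 bears a hydroxyl group through O3 and an isopropenyl group, so this ring carbon carries two oxygen atoms, O3 and O8. C6 bears an amino group and one hydrogen, so this ring carbon carries one oxygen atom, O8, and one nitrogen atom.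

Which bonds change? One bond forms: C6-O3. Two bonds break: C6-O8, which opens the ring, and C9-O3, which takes the hydroxyl group off C9. C9-O8 rises to a double bond.

What stays as it is? The hydrogen on O3 stays on O3, the amino group stays on C6, and the isopropenyl group stays on C9, with its own carbon-carbon double bond as drawn. The carbon-carbon bond between the two ring carbons of the reactant also remains.

What shape do the reacting atoms take on the way? At the saddle point they form a ring of four atoms.

What is new in the product? The product `C=C(C)[C:9](=[O:8])[CH:6](N)[OH:3]` is an open chain with a ketone at C9, and its new hydroxyl-bearing carbon is C6, which also carries the amino group and the hydrogen.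

Barriers from the minimum at the reactant end of the path, in electronic energy, in the gas phase, on geometries optimised at B3LYP-D3(BJ)/def2-SVP.

At M06-2X/def2-TZVP this step's barrier is 26.4 kcal/mol, at ωB97M-V/def2-TZVP 23.0 kcal/mol: a move by -3.4 kcal/mol. Over 112 steps of the class, computed alike, that change has a median of -3.6 kcal/mol; its middle eight tenths run from -5.0 kcal/mol to -2.8 kcal/mol: this step lies inside that span. For a next step of this class computed alike: add the class's median to the barrier at M06-2X/def2-TZVP and allow for 1.4 kcal/mol: in eight of ten or more of these steps the sum lay that near the barrier at ωB97M-V/def2-TZVP. For this step the sum is 22.8 kcal/mol and the barrier at ωB97M-V/def2-TZVP 23.0 kcal/mol: 0.2 kcal/mol apart, within the allowance; with nothing added the two barriers lie 3.4 kcal/mol apart; this step is one of the 112 steps counted.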